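The step as drawn is `N[C@@H:9](CCO)[C:6]#[N:2]>>N[C@@H:9](CCO)[N+:2]#[C-:6]`.

The steps of one class all share one pattern of changing bonds between the same elements; in this step a carbon-nitrogen bond forms and a carbon-carbon bond breaks; the members are steps that start from one molecule, taken from two public data sets and computed anew. The class takes in which changing bonds share an atom and leaves out all else in a structure; in size the members go up to 10 non-hydrogen atoms.

Which groups sit on the reacting atoms? The reactant is an open-chain nitrile, and its reacting atoms are C9, C6 and N2. C9 is a stereocentre with four different substituents: an amino group, one hydrogen, a chain of two methylene groups ending in a hydroxyl group, and the cyano group. The oxygen of that hydroxyl group stands three bonds from C9. In the cyano group, C6 is bound to C9 and tied to N2 by a triple bond, and N2 is the terminal atom, with no substituent of its own.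

Which bonds change? C9-C6 breaks and C9-N2 forms, both in the same step. The two bonds share C9, and the atoms at their other ends, C6 and N2, are bonded to each other. Nothing leaves the molecule and nothing joins it, so reactant and product are isomers.

What is new in the product? It is an isocyanide: C9 now bears N2 in place of C6. N2 bears C9 and C6 and carries a formal positive charge, and C6 is the terminal atom, bound to N2 alone, with a formal negative charge.

B3LYP-D3(BJ)/def2-SVP for energies, geometries and harmonic frequencies alike, an ideal gas at 298.15 K and 1 atm; in this class one molecule passes through the saddle point, and barriers count from the minimum at the reactant end of the path. Three terms lead from the electronic barrier to the free energy of activation: zero-point energy, thermal enthalpy, and minus the temperature times the entropy, each as a change.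

For this step the calculation gives 41.1 kcal/mol in electronic energy and 40.4 kcal/mol in free energy: its correction is -0.7 kcal/mol. The class is counted over 250 steps: their median correction is -2.0 kcal/mol, and four in five of them fall between -3.3 kcal/mol and -1.3 kcal/mol; the step told here lies over that range.

Taking 2.0 kcal/mol off the electronic barrier of each of these steps gave the one in free energy to within 1.3 kcal/mol in at least four cases in five: the margin to keep. Here: 41.1 kcal/mol less 2.0 kcal/mol leaves 39.1 kcal/mol, against 40.4 kcal/mol computed: 1.3 kcal/mol apart, inside the margin; the margin is the longer of that range's two sides from the median, so a step beyond the end nearer the median can still lie inside it.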